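Take the structures as drawn: `C[C:8]#[CH:9].C[Si](C)(C)C[S:4][OH:1]>>C[Si](C)(C)C[S@:4]([C:8](C)=[CH2:9])=[O:1]`. In the alkyne, C8 carries a methyl group and C9 carries a hydrogen. In the other partner, S4 carries a methylene group joined to the trimethylsilyl group, and it also carries O1, which holds H1. The step drawn here, read from left to right, is a syn addition of a sulfenic acid to an alkyne over five centres, giving the vinyl sulfoxide. Two bonds form, C9-H1 and C8-S4, and one breaks, O1-H1. The product shows a carbon-carbon double bond where the alkyne had a triple bond, and S4 is doubly bonded to O1.

What has to be known before anyone quotes a barrier for this step? A barrier belongs to a level of theory, and the structures belong to one level as well. The saddle point and the minima on both sides were optimised at B3LYP-D3(BJ)/def2-SVP, and every other level here is a single point on those geometries. How high is the barrier at each level? And how large is each shift?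

Here the level is B3LYP-D3(BJ)/def2-SVP in the gas phase, energies are told in electronic energy and a barrier is measured from the separated molecules, save where something else is named. The step has a 6.6 kcal/mol barrier at B3LYP-D3(BJ)/def2-SVP in the gas phase, in electronic energy, above the separated molecules. What does a second basis set give on those same geometries? On those geometries, the second basis set brings a 6.6 kcal/mol barrier at B3LYP-D3(BJ)/6-31G(d)//B3LYP-D3(BJ)/def2-SVP in the gas phase, in electronic energy, above the separated molecules. Two further levels remain to be checked, each with its own functional and basis set. The calculation yields a 13.7 kcal/mol barrier at M06-2X/def2-TZVP//B3LYP-D3(BJ)/def2-SVP in the gas phase, in electronic energy, above the separated molecules. The remaining level yields a 15.5 kcal/mol barrier at ωB97X-D/6-311+G(d,p)//B3LYP-D3(BJ)/def2-SVP in the gas phase, in electronic energy, above the separated molecules.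

A sceptic also asks about the far end of the path: what separates the two sides of the drawn equation? The optimisation level assigns the step a -27.4 kcal/mol reaction energy at B3LYP-D3(BJ)/def2-SVP in the gas phase, in electronic energy, between the separate, relaxed molecules of the two sides. The second basis set brings a -32.2 kcal/mol reaction energy at B3LYP-D3(BJ)/6-31G(d)//B3LYP-D3(BJ)/def2-SVP in the gas phase, in electronic energy, between the separate, relaxed molecules of the two sides. The next level yields a -28.4 kcal/mol reaction energy at M06-2X/def2-TZVP//B3LYP-D3(BJ)/def2-SVP in the gas phase, in electronic energy, between the separate, relaxed molecules of the two sides. The remaining one yields a -24.0 kcal/mol reaction energy at ωB97X-D/6-311+G(d,p)//B3LYP-D3(BJ)/def2-SVP in the gas phase, in electronic energy, between the separate, relaxed molecules of the two sides.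

Now back to the barrier: what does each of these levels do to the number from the optimisation level? For the second basis set, in electronic energy in the gas phase, the change from B3LYP-D3(BJ)/def2-SVP to B3LYP-D3(BJ)/6-31G(d)//B3LYP-D3(BJ)/def2-SVP moves the barrier, counted from the separated molecules, by 0.0 kcal/mol: the two values count as about the same. For the next level, in electronic energy in the gas phase, the change from B3LYP-D3(BJ)/def2-SVP to M06-2X/def2-TZVP//B3LYP-D3(BJ)/def2-SVP raises the barrier, counted from the separated molecules, by 7.1 kcal/mol. For the remaining one, in electronic energy in the gas phase, the change from B3LYP-D3(BJ)/def2-SVP to ωB97X-D/6-311+G(d,p)//B3LYP-D3(BJ)/def2-SVP raises the barrier, counted from the separated molecules, by 8.9 kcal/mol.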